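Which groups sit at the reacting atoms? Look at the step as drawn: `[CH3:9][OH:1].COC(C/[CH:8]=[N:2]/C)OC>>[CH2:9]=[O:1].COC(C[CH2:8][NH:2]C)OC`. As drawn, from left to right, this step is an uncatalysed transfer of two hydrogens from an alcohol to an imine. On the left you have two molecules. The alcohol is methanol, `[CH3:9][OH:1]`: its carbon, C9, carries three hydrogens, H9 among them, and its oxygen, O1, carries H1. The imine is `C/[N:2]=[CH:8]/CC(OC)OC`: C8 is double-bonded to N2, N2 bears a methyl group, and C8 bears one hydrogen and a methylene group. That methylene group is joined to a carbon with two methoxy groups, an acetal carbon. What do you find on the right? You find formaldehyde, `[CH2:9]=[O:1]`, and an amine, `C[NH:2][CH2:8]CC(OC)OC`. Where does H9 go? It passes from C9 to C8: H9-C9 breaks and H9-C8 forms. And H1? It passes from O1 to N2: O1-H1 breaks and H1-N2 forms. C9-O1 rises to a double bond, and C9 keeps two hydrogens in formaldehyde. C8-N2 drops to a single bond. In the amine, N2 carries the former H1, its methyl group and C8, and C8 carries two hydrogens, the former H9 among them.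

The energies are electronic, in the gas phase; only the level of the energy changes: the geometries are those of B3LYP-D3(BJ)/def2-SVP; reaction energies are differences between the separate, relaxed molecules of the two sides. For this step the calculation gives a reaction energy of -1.6 kcal/mol at B3LYP-D3(BJ)/def2-SVP and of 1.6 kcal/mol at B3LYP-D3(BJ)/def2-TZVP; that is a shift of +3.2 kcal/mol; the two levels give the reaction energy opposite signs. Over 168 counted steps of this class, the median shift is +2.1 kcal/mol and eight of ten fall between +1.2 kcal/mol and +3.2 kcal/mol; this step, one of those counted, lies at the upper end of that span. On a further step of the class, add 2.1 kcal/mol to its reaction energy at B3LYP-D3(BJ)/def2-SVP to estimate the one at B3LYP-D3(BJ)/def2-TZVP, give or take 1.1 kcal/mol (how far the span above reaches from its median); what the margin covers is the shift's spread among the counted steps, not the error of either level. On this step: -1.6 kcal/mol plus 2.1 kcal/mol gives 0.5 kcal/mol; at B3LYP-D3(BJ)/def2-TZVP the calculation gives 1.6 kcal/mol; the difference, 1.1 kcal/mol, is inside the margin.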